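Let us put the step on the board, with every reacting heavy atom labelled: `COC[NH2+:1][BH3-:4].[CH2:6]=[O:5]>>COC[NH:1][BH2:4].[CH3:6][OH:5]`. On seeing these structures the forecaster thought of H4 as a hydride-like hydrogen on a negative boron and of H1 as an acidic hydrogen on a positive nitrogen. The step drawn here, read from left to right, is a transfer of two hydrogens from an amine borane to a carbonyl group. Partner A is `[BH3-:4][NH2+:1]COC`, which bears H1, N1, H4 and B4, and partner B is `[CH2:6]=[O:5]`, which bears O5 and C6.

Before any number, we stay with what is drawn. As drawn, N1 carries a formal plus charge and B4 a formal minus charge. Nitrogen bears the methoxymethyl group, H1 and a second hydrogen, while boron bears H4 and two further hydrogens. On the right-hand side N1 and B4 are still bonded, the former H1 sits on O5 and the former H4 sits on C6. H1-O5 and H4-C6 form, H1-N1 and B4-H4 break, and C6-O5 drops to a single bond.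

The forecaster reasoned that the carbonyl would offer an electrophilic carbon and a basic oxygen. It then turned to the substituent on nitrogen. The forecaster reasoned that the oxygen of the methoxymethyl group would pull electron density from nitrogen. That pull should make H1 more acidic and ease its transfer, while it should also make H4 slightly less hydridic. The forecaster judged that these two effects would roughly cancel, so that the barrier should stay close to that of the parent amine borane with the same carbonyl. The forecaster judged partner B to be the most reactive carbonyl and strongly electrophilic, which should keep the barrier in check. The forecaster argued that a cyclic transition state formed from separated molecules would lose translational and rotational freedom, and that this entropic cost would come on top of the electronic barrier.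

For the geometry, the forecaster pictured the hydride moving in front and the proton lagging behind, because attack on C6 should build negative charge on O5 that would then pull H1 across. It expected B4-H4 to be considerably stretched and H1-N1 to be only modestly lengthened. The forecaster concluded that averaging over both transfers in an exergonic step would make the transition state central.

Now we take up the calculation. Unless something else is named, an energy here is a free energy (low modes after Grimme, 1 M) at ωB97M-V/def2-TZVP on geometries from B3LYP-D3(BJ)/def2-SVP in the gas phase, and a barrier is counted from the separated molecules. The path has a single stage, and its saddle point carries a single imaginary frequency of 634i cm-1. The climb to that saddle point comes out as a 12.6 kcal/mol barrier in free energy (low modes after Grimme, 1 M) above the separated molecules at ωB97M-V/def2-TZVP//B3LYP-D3(BJ)/def2-SVP in the gas phase. The blind forecast of 24.0 kcal/mol for the barrier in free energy (low modes after Grimme, 1 M) above the separated molecules at ωB97M-V/def2-TZVP//B3LYP-D3(BJ)/def2-SVP in the gas phase came out 11.4 kcal/mol too high. Over the whole step the calculation has a reaction energy in free energy (low modes after Grimme, 1 M) between the separate, relaxed molecules of the two sides at ωB97M-V/def2-TZVP//B3LYP-D3(BJ)/def2-SVP in the gas phase that comes to -26.2 kcal/mol.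

What does reaching the saddle point ask of each partner? The electronic distortion energy of partner A at B3LYP-D3(BJ)/def2-SVP in the gas phase, 18.4 kcal/mol, is larger than that of partner B, 12.2 kcal/mol. Against that stands an electronic interaction energy of -35.3 kcal/mol between the two distorted partners at the transition state at B3LYP-D3(BJ)/def2-SVP in the gas phase. We can also write the frontier orbitals on the board. The gap from the HOMO of partner A to the LUMO of partner B at B3LYP-D3(BJ)/def2-SVP, 6.2 eV, is smaller than the gap from the HOMO of partner B to the LUMO of partner A at B3LYP-D3(BJ)/def2-SVP, 7.8 eV.

Now the two bonds that break, with a ruler. For the bond from nitrogen to H1 the path has H1-N1 measuring 1.03 Å at the reactant end of the path and H1-N1 measuring 1.13 Å at the transition state. The forecast of 1.12 Å for H1-N1 came out 0.01 Å too short, which counts as a hit. On the boron side the path has B4-H4 measuring 1.23 Å at the reactant end of the path and B4-H4 measuring 1.37 Å at the transition state. The forecast of 1.38 Å for B4-H4 came out 0.01 Å too long, which counts as a hit. The two incoming contacts at the saddle point are H1-O5 measuring 1.40 Å and H4-C6 measuring 1.39 Å. Their destinations are H1-O5 measuring 0.97 Å at the product end of the path and H4-C6 measuring 1.11 Å.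

Next, the motion across the saddle point. H4-C6 makes up 40% of the stretching of the four forming and breaking bonds in the imaginary mode, and H1-O5 makes up 29% of the stretching of the four forming and breaking bonds in the imaginary mode.

A ruler is one measure, and we want a second one. Bond orders are Wiberg bond orders in the IAO basis and charges are IAO charges, at B3LYP-D3(BJ)/def2-SVP. Partner A has given up 0.28 e of charge at the transition state, and partner B has taken up 0.28 e of charge at the transition state. How far has each bond come? H1-N1 has covered 25% of the way to its product bond order at the transition state, and B4-H4 has covered 48% of the way to its product bond order. B4-H4 is further along than H1-N1 at the transition state. On the receiving side, H1-O5 has covered 25% of the way to its product bond order at the transition state, and H4-C6 has covered 45% of the way to its product bond order. On average the four forming and breaking bonds stand at 36% of their change in bond order. The blind forecast that the transition state would be central does not hold: this is an early transition state.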